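In `CC(C)(C)O[C@H:5]1[C:4](C)=[C:3](C)[C:1]1=O`, C5 bears a tert-butoxy group and one hydrogen, and its ring neighbour C1 bears the carbonyl oxygen. C3 and C4 each carry a methyl group and share the ring double bond, with C4 next to C5 and C3 next to C1. The ring of this molecule has four atoms.

The reaction as drawn, `CC(C)(C)O[C@H:5]1[C:4](C)=[C:3](C)[C:1]1=O>>CC(C)(C)O/[CH:5]=[C:4](/C)[C:3](C)=[C:1]=O`, opens the ring at C1-C5, the one bond that breaks. C1-C3 rises to a double bond, C4-C5 rises to a double bond, and C3-C4 drops to a single bond. C1 then carries two double bonds, one to oxygen and one to C3.

The same reactant has a second way open, `CC(C)(C)O[C@H:5]1[C:4](C)=[C:3](C)[C:1]1=O>>CC(C)(C)O/[CH:5]=[C:4](\C)[C:3](C)=[C:1]=O`, with the same bonds changing. Each path therefore goes by the name of its alkene. The Z-alkene path ends in `C[C:3](=[C:1]=O)/[C:4](C)=[CH:5]\OC(C)(C)C`, where the oxygen on C5 and the atom C3 stand on one side of C4-C5. The E-alkene path ends in `C[C:3](=[C:1]=O)/[C:4](C)=[CH:5]/OC(C)(C)C`, where the oxygen on C5 and the methyl group on C4 stand on one side of that bond. In both products C5 keeps its hydrogen and its tert-butoxy group, and C4 keeps its methyl group. The arrangement around the new double bond is all that separates the two drawings, so the drawn structures leave several questions open. Where between its two ends does each transition state stand? How high is each barrier? If the barriers differ, do the two products differ in energy as well? And what, at the two transition states, tells one path from the other?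

The comparison of the saddle points rests on two quantities, and bond orders are Wiberg bond orders in the IAO basis and charges are IAO charges, at B3LYP-D3(BJ)/def2-SVP. Each path runs from the common reactant through its own saddle point to its own alkene. For the place of these saddle points between the ends, the transition state is central in both paths.

The energies come next. The level here is ωB97M-V/def2-TZVP//B3LYP-D3(BJ)/def2-SVP in the gas phase and the kind of energy electronic energy, save where another is named; a barrier is measured from the reactant at its lowest located minimum. How high does each path reach? Side by side, from the E-alkene path to the Z-alkene path the barrier in electronic energy above the reactant at its lowest located minimum at ωB97M-V/def2-TZVP//B3LYP-D3(BJ)/def2-SVP in the gas phase goes up by 12.4 kcal/mol, from 27.4 kcal/mol to 39.8 kcal/mol. With both barriers now given, the E-alkene path is favoured over the Z-alkene path, of the paths computed.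

What of the two alkenes themselves, the one with the oxygen on the side of C3 and the one with the oxygen on the side of the methyl group on C4? The reaction energy in electronic energy between the reactant and the product, each at its lowest located minimum at ωB97M-V/def2-TZVP//B3LYP-D3(BJ)/def2-SVP in the gas phase on the E-alkene path, 4.2 kcal/mol, and that on the Z-alkene path, 3.3 kcal/mol, are about the same.

The saddle points are the next place to look. How much of its change in bond order has C1-C5 made on each path, and what charges do C1 and C5 carry there? The two paths are about the same in the share of its change in bond order that C1-C5 has made, the charge on C1 and the charge on C5, all at the transition state.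

A second pair of barriers closes the comparison. The barrier in electronic energy above the reactant at its lowest located minimum at B3LYP-D3(BJ)/def2-SVP in the gas phase on the Z-alkene path, 35.8 kcal/mol, is higher than that on the E-alkene path, 23.6 kcal/mol.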